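What the forecaster could see was the structures, the bonds that change, the level and the medium; it could see no calculated number. The step as drawn is `n1(c([c:1](c(n1)C)[Cl:2])C)CC(=O)N1CCN(CC1)c1cc(OC)c(Cl)cc1.[O-:7][c:5]1ccc(F)cc1>>n1(c([c:1]([O:7][c:5]2ccc(cc2)F)c(C)n1)C)CC(N1CCN(c2ccc(c(c2)OC)Cl)CC1)=O.[Cl-:2]`. The drawing shows an attack of an anion at a halogen-bearing aromatic carbon. In the drawn structures C1 carries Cl2 on the reactant side and O7 on the product side, so C1-O7 forms and C1-Cl2 breaks.

The forecaster judged C1 to be the electron-rich position of its ring. It reasoned that the ring nitrogens could not accept negative charge from C1, and it thought the amide too insulated by the methylene group to offer more than a weak pull. The forecaster inferred that a stable addition intermediate was unlikely. It expected one transition state with oxygen entering as chloride leaves. The two methyl groups beside C1 should donate electron density, and the forecaster judged the phenoxide a weakened nucleophile in the gas phase. The forecaster expected the anion to bind to the methylene hydrogens beside the amide. That binding would have to be largely given up to reach C1, which should raise the barrier further. The forecaster concluded that the transition state should be late because the ring was poorly activated and the phenoxide was a weakened nucleophile. It expected the carbon-oxygen bond to be substantially formed and the carbon-chlorine bond to be clearly stretched, since chloride departure should share the work of relieving the ring of charge.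

The neural network potential OrbMol v2 produced geometries and energies. Values are gas-phase electronic energy, measured from the complex of the two partners. For this step the computation finds a barrier of 42.4 kcal/mol. The blind forecast of 42.0 kcal/mol for the barrier lies 0.4 kcal/mol under the calculated value. The step as a whole has a -9.7 kcal/mol reaction energy, from the first minimum to the last, the products lying together as one complex. One conformer and arrangement of the partners was followed, and a lower one may exist.

Attention now turns to the bonds themselves. GFN2-xTB yielded both the charges and the Wiberg bond orders. The saddle point shows a C1-O7 bond order of 0.54 in the transition state and a C1-Cl2 bond order of 0.68, beside a C5-O7 bond order of 1.16.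

The carbon-oxygen bond comes next. The product has C1-O7 at 1.37 Å at the product end of the path, and the optimised saddle point shows C1-O7 at 1.70 Å at the transition state. The forecast of 1.80 Å for C1-O7 is 0.10 Å longer than the calculated value.

The carbon-chlorine bond remains. The reactant has C1-Cl2 measuring 1.72 Å at the reactant end, and the saddle point has C1-Cl2 at 1.95 Å at the saddle point. The forecast of 2.20 Å for C1-Cl2 is 0.25 Å longer than the calculated value. The potential imitates ωB97M-V in def2-TZVPD. To agree with DFT on similar steps, the energy of the saddle point was lowered by three tenths of a kcal/mol.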